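The groups on and next to the reacting atoms can be read straight off the reaction as drawn: `C[c:1]1[n:10][cH:11][cH:9][n:8][n:3]1.C/[CH:5]=[CH:6]/C=O>>C[C@@:1]12[N:10]=[CH:11][C@@H:9]([N:8]=[N:3]1)[C@H:5](C)[C@H:6]2C=O`. The step drawn here, read from left to right, is a Diels-Alder reaction of an azine with an alkene. The azine is a six-membered ring of three nitrogen and three carbon atoms, running C1, N10, C11, C9, N8, N3 and back to C1. The reacting atoms of this ring are C1 and C9, and two atoms separate them along either path: N10 and C11 on one, N3 and N8 on the other. C1 carries the methyl group and no hydrogen, and both of its ring neighbours are nitrogen atoms, N3 and N10. C9 carries a hydrogen; its ring neighbours are N8 and C11, one nitrogen and one carbon, and C11 carries a hydrogen as well. N3 and N8 are bonded to each other.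

In the alkene the reacting atoms are C5 and C6, each with one hydrogen. C5 carries a methyl group. C6 carries a formyl group: the carbonyl carbon of this aldehyde is bonded directly to C6, and its carbon-oxygen double bond stands unchanged on both sides of the arrow.

The drawing fixes the connectivity at the two ends of the step, and that connectivity pairs the atoms. The methyl-bearing C1 is joined to C6, the carbon with the formyl group, and C9 is joined to C5, the carbon with the methyl group. Two new carbon-carbon bonds form, C1-C6 and C9-C5. Nothing breaks outright as drawn; each remaining change is one of bond order. C6-C5 drops to a single bond. In the former azine ring, C1-N3, N8-C9, C1-N10 and C11-C9 each drop to a single bond, N3-N8 rises to a double bond, and N10-C11 rises to a double bond.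

The product holds every atom of the azine and of the alkene. It is a bicyclic skeleton with C1 and C9 as bridgeheads, linked by three bridges of two atoms each: N3 and N8, N10 and C11, C6 and C5. C1 and C5 each keep a methyl group, C6 keeps the formyl group, and C9 keeps its hydrogen. The product is drawn with a defined configuration at C1, C9, C5 and C6.

A bond's progress is the share made of its change in Wiberg bond order from end to end of the path; the energies, electronic, in the gas phase, at B3LYP-D3(BJ)/def2-SVP, count from the complex of the two partners. 25.0 kcal/mol up to the saddle point, -0.3 kcal/mol from end to end of the path. At the saddle point C1-C6 measures 2.21 Å (bond order 0.35) and C9-C5 measures 2.01 Å (bond order 0.48). The 210 steps of its class, computed alike, have a median of 42% for how far the two forming bonds have come at the saddle point, and eight of ten lie between 39% and 44%; here it is 45% on the mean: this step lies at the upper edge of that span, within a point of its end. Halved at the median of their reaction energies, -7.0 kcal/mol, these steps show a median of 41% at the saddle points of the more downhill half and of 43% in the other half: in this class the bonds have come less far at the saddle points of the more downhill steps; this step is of the less downhill half. Three classes, computed alike and ordered by their median reaction energies, each with that median and, behind it, the median of how far the bonds have come at its saddle points: an allylboration of an aldehyde, 67 steps: -36.4 kcal/mol, 38%; a [2+2] cycloaddition of a ketene with an alkene to a cyclobutanone, 53 steps: -28.4 kcal/mol, 41%; this step's class, 210 steps: -7.0 kcal/mol, 42%. Within 3 points of the median of this step's class: there lie eight of ten or more of its steps, and so much a next step of the class has to allow for; less far the more downhill that next step is. For steps of this kind the more reliable ωB97M-V/def2-TZVP puts the reaction energy about 6 kcal/mol lower than B3LYP-D3(BJ)/def2-SVP does, which would make it about -6 kcal/mol for this step. At ωB97M-V/def2-TZVP the median reaction energy for this step's class would be about -13 kcal/mol in place of -7.0 kcal/mol.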